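How far does the barrier of this step differ from one level of theory to another when the structures stay the same?

Start with the step as drawn: `FC(F)[C:4]#[N+:2][S-:7].CC(=O)O[CH:6]=[C:8](C)C>>CC(=O)O[C@H:6]1[C:4](C(F)F)=[N:2][S:7][C:8]1(C)C`. C4 carries the difluoromethyl group and is triply bonded to N2. N2 holds the formal positive charge and S7, bonded to it, the formal negative charge. On the other partner, C6 bears the acetoxy group and one hydrogen, and C8 bears two methyl groups. C4-C6 forms and S7-C8 forms. C4-N2 drops to a double bond and C6-C8 drops to a single bond. The product has a five-membered ring. As drawn, from left to right, this step is a 1,3-dipolar cycloaddition of a nitrile sulfide to an alkene.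

The saddle point and the minima on both sides were optimised at B3LYP-D3(BJ)/def2-SVP, and every other level here is a single point on those structures. How high is the barrier where the structures were found? What separates the two sides in energy? And how far do both numbers differ elsewhere? Unless something else is named, an energy here is an electronic energy at B3LYP-D3(BJ)/def2-SVP in the gas phase, and a barrier is counted from the separated molecules. The calculation gives the step a 2.9 kcal/mol barrier in electronic energy above the separated molecules at B3LYP-D3(BJ)/def2-SVP in the gas phase. Beside that barrier stands a reaction energy of -50.4 kcal/mol in electronic energy between the separate, relaxed molecules of the two sides at B3LYP-D3(BJ)/def2-SVP in the gas phase.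

What happens when the basis set changes and the functional stays? The step then has a 7.2 kcal/mol barrier in electronic energy above the separated molecules at B3LYP-D3(BJ)/def2-TZVP//B3LYP-D3(BJ)/def2-SVP in the gas phase. With it comes a reaction energy of -46.4 kcal/mol in electronic energy between the separate, relaxed molecules of the two sides at B3LYP-D3(BJ)/def2-TZVP//B3LYP-D3(BJ)/def2-SVP in the gas phase. Going from B3LYP-D3(BJ)/def2-SVP to B3LYP-D3(BJ)/def2-TZVP//B3LYP-D3(BJ)/def2-SVP, in electronic energy in the gas phase, raises the barrier, counted from the separated molecules, by 4.3 kcal/mol.

Now take another functional, keeping the basis set of the optimisation. Here the step carries a 7.3 kcal/mol barrier in electronic energy above the separated molecules at ωB97X-D/def2-SVP//B3LYP-D3(BJ)/def2-SVP in the gas phase. Its companion is a reaction energy of -57.1 kcal/mol in electronic energy between the separate, relaxed molecules of the two sides at ωB97X-D/def2-SVP//B3LYP-D3(BJ)/def2-SVP in the gas phase. Going from B3LYP-D3(BJ)/def2-SVP to ωB97X-D/def2-SVP//B3LYP-D3(BJ)/def2-SVP, in electronic energy in the gas phase, raises the barrier, counted from the separated molecules, by 4.4 kcal/mol.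

That same functional also appears with a different basis set. The step now has a 9.3 kcal/mol barrier in electronic energy above the separated molecules at ωB97X-D/6-311+G(d,p)//B3LYP-D3(BJ)/def2-SVP in the gas phase. Alongside stands a reaction energy of -55.9 kcal/mol in electronic energy between the separate, relaxed molecules of the two sides at ωB97X-D/6-311+G(d,p)//B3LYP-D3(BJ)/def2-SVP in the gas phase. Going from B3LYP-D3(BJ)/def2-SVP to ωB97X-D/6-311+G(d,p)//B3LYP-D3(BJ)/def2-SVP, in electronic energy in the gas phase, raises the barrier, counted from the separated molecules, by 6.4 kcal/mol.

Two levels remain, and they share one basis set. What does ωB97M-V/def2-TZVP say? It assigns the step an 8.7 kcal/mol barrier in electronic energy above the separated molecules at ωB97M-V/def2-TZVP//B3LYP-D3(BJ)/def2-SVP in the gas phase. Next to this comes a reaction energy of -58.9 kcal/mol in electronic energy between the separate, relaxed molecules of the two sides at ωB97M-V/def2-TZVP//B3LYP-D3(BJ)/def2-SVP in the gas phase. Going from B3LYP-D3(BJ)/def2-SVP to ωB97M-V/def2-TZVP//B3LYP-D3(BJ)/def2-SVP, in electronic energy in the gas phase, raises the barrier, counted from the separated molecules, by 5.8 kcal/mol.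

And M06-2X/def2-TZVP? The same structures there have a 10.4 kcal/mol barrier in electronic energy above the separated molecules at M06-2X/def2-TZVP//B3LYP-D3(BJ)/def2-SVP in the gas phase. With that barrier goes a reaction energy of -52.1 kcal/mol in electronic energy between the separate, relaxed molecules of the two sides at M06-2X/def2-TZVP//B3LYP-D3(BJ)/def2-SVP in the gas phase. Going from B3LYP-D3(BJ)/def2-SVP to M06-2X/def2-TZVP//B3LYP-D3(BJ)/def2-SVP, in electronic energy in the gas phase, raises the barrier, counted from the separated molecules, by 7.5 kcal/mol.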